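I begin with the drawing. `CCOC(=O)C(C)(C)[C:2]#[CH:9]` ends in a carbon-carbon triple bond, C2 to C9. C9 carries one hydrogen and nothing else. C2 carries no hydrogen at all. It is bonded to a quaternary carbon, and that carbon holds two methyl groups and the ethyl ester group. So one end of the triple bond is bare and the other stands next to a heavily branched centre.

The partner is `C[S:8][OH:4]`. S8 carries a methyl group and O4, and O4 carries H4. I see what has to happen: sulfur goes onto one end of the triple bond, H4 goes onto the other, and O4 stays on sulfur. That gives me a fork, and I write out both branches.

One branch is `CCOC(=O)C(C)(C)[C:2]#[CH:9].C[S:8][OH:4]>>CCOC(=O)C(C)(C)/[CH:2]=[CH:9]/[S@:8](C)=[O:4]`. Here C9-S8 forms, C2-H4 forms and O4-H4 breaks. C2 ends with the former H4 on it, and C9 ends with sulfur on it. The other branch is `CCOC(=O)C(C)(C)[C:2]#[CH:9].C[S:8][OH:4]>>CCOC(=O)C(C)(C)[C:2](=[CH2:9])[S@:8](C)=[O:4]`. Here C2-S8 forms, C9-H4 forms and O4-H4 breaks. C2 ends with sulfur beside the quaternary carbon, and C9 becomes a methylene end. The atoms are the same and the ends are swapped. On both branches the link between C2 and C9 is drawn double on the product side, and S8 ends with a drawn double bond to O4. Each branch is written as a single reaction step.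

Now I set out what is open. I gauge the bonds by their order: bond orders are Wiberg bond orders in the IAO basis, at B3LYP-D3(BJ)/def2-SVP. How far has each forming bond come at its transition state? How high is each barrier? Which branch does the calculation favour? Where do the two transition states part, if they part at all?

I start with the C9 branch and sulfur. C9-S8 stands at 46% of its change in bond order at the transition state of the sulfur at less substituted carbon path. Then the hydrogen on that branch: C2-H4 stands at 38% of its change in bond order.

I turn to the C2 branch and ask the same two things. C2-S8 stands at 45% of its change in bond order at the transition state of the sulfur at more substituted carbon path. And for its hydrogen, C9-H4 stands at 37% of its change in bond order.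

That settles the bonds for now. I need heights next. Unless something else is named, barriers are counted from the separated molecules and given in electronic energy, in the gas phase, at ωB97M-V/def2-TZVP//B3LYP-D3(BJ)/def2-SVP. I put the two saddle points side by side: going from the sulfur at more substituted carbon path to the sulfur at less substituted carbon path raises the barrier in electronic energy above the separated molecules at ωB97M-V/def2-TZVP//B3LYP-D3(BJ)/def2-SVP in the gas phase by 3.5 kcal/mol, from 10.5 kcal/mol to 14.0 kcal/mol. That answers the question of the fork: the sulfur at more substituted carbon path is favoured over the sulfur at less substituted carbon path, of the paths computed.

Where do the two transition states part? I compare their overall progress. The two paths are about the same in the mean share of their change in bond order that the three forming and breaking bonds have made, the share of its change in bond order that O4-H4 has made and the synchronicity, all at the transition state. I stay with the hydrogen and look at each branch alone. How does H4 travel on the C9 branch? At the transition state of the sulfur at less substituted carbon path, O4-H4 and C2-H4 are about equally far along. And on the C2 branch? At the transition state of the sulfur at more substituted carbon path, O4-H4 and C9-H4 are about equally far along.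

Now the far end of each path. `CCOC(=O)C(C)(C)/C=C/[S@](C)=O` has sulfur on the terminal carbon, and `C=C([S@](C)=O)C(C)(C)C(=O)OCC` has sulfur on the inner carbon with a methylene end. What separates these two products in energy? The reaction energy in electronic energy between the separate, relaxed molecules of the two sides at ωB97M-V/def2-TZVP//B3LYP-D3(BJ)/def2-SVP in the gas phase on the sulfur at more substituted carbon path, -32.1 kcal/mol, and that on the sulfur at less substituted carbon path, -31.9 kcal/mol, are about the same.

One further pair of barriers remains, from the method behind the geometries. The barrier in electronic energy above the separated molecules at B3LYP-D3(BJ)/def2-SVP in the gas phase on the sulfur at less substituted carbon path, 7.3 kcal/mol, is higher than that on the sulfur at more substituted carbon path, 3.9 kcal/mol.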